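The groups on and next to the reacting atoms can be read off the drawing: `[CH:8]#[N+:1][CH2-:5].CC(=O)c1ccc([C:7]#[C:9]C)cc1>>CC(=O)c1ccc([C:7]2=[C:9](C)[CH:8]=[N:1][CH2:5]2)cc1`. As drawn, from left to right, this step is a 1,3-dipolar cycloaddition of a nitrile ylide to an alkyne. The ylide carries only hydrogen on its two carbon atoms. C8 bears one hydrogen and is joined by a triple bond to N1, and N1 is joined by a single bond to C5, a methylene end. N1 carries the formal positive charge and C5 the formal negative charge. The alkyne has two different ends. C7 carries a benzene ring, and C9 carries a methyl group. That ring holds an acetyl group para to C7. Two new carbon-carbon bonds form: C8-C9 joins the hydrogen-bearing end of the ylide to the methyl-bearing alkyne carbon, and C5-C7 joins the methylene end to the aryl-bearing alkyne carbon. C9-C7, a triple bond in the alkyne, is drawn as a double bond in the product, and the carbon-nitrogen triple bond of the ylide is drawn as a double bond. The product carries no formal charges. Its new five-membered ring holds four carbon atoms and one nitrogen atom. In that ring C5 is a saturated methylene carbon, C7 and C9 are alkene carbons bearing the aryl group and the methyl group, and C8 is an imine carbon bearing one hydrogen. Electronic energies in the gas phase, barriers from the complex of the two partners; both levels on geometries from B3LYP-D3(BJ)/def2-SVP. The barrier of this step: 11.9 kcal/mol at B3LYP-D3(BJ)/def2-SVP; 13.7 kcal/mol at ωB97M-V/def2-TZVP; the move, +1.8 kcal/mol. The median move among 61 steps of its class computed alike is +1.2 kcal/mol; the middle eight tenths reach from +0.5 kcal/mol to +1.9 kcal/mol: this step lies inside that span. For a next step computed alike expect the barrier at ωB97M-V/def2-TZVP within 0.7 kcal/mol of its barrier at B3LYP-D3(BJ)/def2-SVP plus the class's median: in eight of ten cases or more a counted step stayed within the allowance. Left as it stands, this step's 11.9 kcal/mol at B3LYP-D3(BJ)/def2-SVP lies 1.8 kcal/mol from its barrier at ωB97M-V/def2-TZVP; the class's median added gives a sum of 13.1 kcal/mol, 0.6 kcal/mol away: within the allowance. This step is itself among the 61 steps counted.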